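A: Begin with what the forecaster had in hand: the drawn structures, the list of changing bonds, the level and the medium. No energy, no length and no bond order of the calculation was visible to it.

B: And the structures themselves?

A: The reactant is `[CH2:5]=[C:2](N)/[CH:6]=[CH:1]/N`, an open chain of four carbons with an amino group on C1 and another on C2. The product is `N[C:2]1=[CH:6][CH:1](N)[CH2:5]1`, a ring of four atoms. C1-C5 forms. C2-C5 drops to a single bond, C2-C6 rises to a double bond, and C6-C1 drops to a single bond. Nothing breaks.

B: How did the reasoning toward a barrier run?

A: The forecaster reasoned that both amino groups are conjugated with the diene in the open chain. It reasoned that after closure only the one on C2 would keep that conjugation, since C1 becomes a saturated carbon. The forecaster thought that this loss and the cost of a small ring should make the closure uphill. It expected the amino group at the terminus to soften the barrier somewhat, but it expected the unfavourable energy balance to pull the other way.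

B: And where on the path did it put the saddle point?

A: The forecaster argued that an uphill step should have a transition state that looks like the product, so it expected a late one. For the same reason the forecaster expected the new bond to be rather short at the saddle point, though still beyond its final length in the ring.

B: Then to the geometry. What does the closing contact look like?

A: The calculation gives C1-C5 measuring 2.15 Å at the transition state, and it gives C1-C5 measuring 1.59 Å at the product end of the path.

B: How far has the bonding gone at that point?

A: A convention is needed here: the charges are IAO charges and the bond orders are of Wiberg's kind, in the IAO basis, at B3LYP-D3(BJ)/def2-SVP. The saddle point shows C1-C5 with a bond order of 0.52 at the transition state and C2-C6 with a bond order of 1.50. As a share of the whole change, C1-C5 stands at 52% of its change in bond order. On the course of the path, along the path the bonds change in one stage.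

B: Now the energies. Under which convention?

A: For what comes next, the level is ωB97M-V/def2-TZVP//B3LYP-D3(BJ)/def2-SVP in the gas phase and the energies are given in electronic energy, unless something else is named; a barrier is counted from the minimum at the reactant end of the path. The calculation gives a barrier of 33.4 kcal/mol in electronic energy above the minimum at the reactant end of the path at ωB97M-V/def2-TZVP//B3LYP-D3(BJ)/def2-SVP in the gas phase. For the balance of the closure it gives a reaction energy of 8.7 kcal/mol in electronic energy between the minima at the two ends of the path at ωB97M-V/def2-TZVP//B3LYP-D3(BJ)/def2-SVP in the gas phase.

B: Take the guesses one at a time, the length to start with.

A: On the closing contact, the blind forecast of 2.12 Å for C1-C5 at the transition state came out 0.03 Å too short, which counts as a hit.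

B: The place of the saddle point?

A: On that item, the blind forecast that the transition state would be late does not hold: the saddle point is central.

B: And the height?

A: On the energy, the blind forecast of 42.0 kcal/mol for the barrier in electronic energy above the minimum at the reactant end of the path at ωB97M-V/def2-TZVP//B3LYP-D3(BJ)/def2-SVP in the gas phase came out 8.6 kcal/mol too high.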